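`C/[N+:7]([CH2-:3])=[CH:6]/c1ccccc1.C[C:8]#[CH:1]`

C6-C1 and C3-C8 are the two bonds to be made in `C/[N+:7]([CH2-:3])=[CH:6]/c1ccccc1.C[C:8]#[CH:1]>>C[N:7]1[CH2:3][C:8](C)=[CH:1][C@H:6]1c1ccccc1`.

The step drawn here, read from left to right, is a 1,3-dipolar cycloaddition of an azomethine ylide to an alkyne.

What are the two molecules? The ylide `[CH2-:3]/[N+:7](C)=[CH:6]\c1ccccc1` has a positive charge on N7, which also carries a methyl group, and a negative charge on C3, a methylene end. N7 is double-bonded to C6, a carbon with one hydrogen and a phenyl group. The alkyne `[CH:1]#[C:8]C` is propyne: C1 is its terminal carbon, with one hydrogen, and C8 carries the methyl group.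

Which end meets which? C6 joins C1, and C3 joins C8.

What becomes of the multiple bonds? No bond is broken as drawn. C6-N7 drops to a single bond, and C1-C8 drops to a double bond.

What is the product? `C[C:8]1=[CH:1][C@@H:6](c2ccccc2)[N:7](C)[CH2:3]1` is a five-membered ring of N7, C3, C8, C1 and C6 with no formal charges. C6 is a stereocentre in it, drawn as a single enantiomer.

A solvent model enters by single points alone, on the geometries optimised in the gas phase; as its zero a barrier has the separated molecules; the barriers told here are electronic energies, all at B3LYP-D3(BJ)/def2-SVP.

This step's barrier is 2.2 kcal/mol in the gas phase and 3.4 kcal/mol in a conductor-like polarizable continuum model of toluene, and the shift is +1.2 kcal/mol.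

Among the steps counted for the class, 208 in all, eight of ten shifts lie from +1.0 kcal/mol to +1.8 kcal/mol, around a median of +1.5 kcal/mol; this step belongs to those counted and lies within that span.

As for a further step of this class, to get the barrier in the conductor-like model of toluene, add 1.5 kcal/mol to the one in the gas phase, plus or minus 0.5 kcal/mol (so far does the span reach from its median); that margin is on the change of medium alone.

Carried out on this step, the rule gives 2.2 kcal/mol plus 1.5 kcal/mol, that is 3.7 kcal/mol; in the conductor-like model of toluene the calculation finds 3.4 kcal/mol, a distance of 0.3 kcal/mol, inside the margin; the barrier in the gas phase, left as it is, lies 1.2 kcal/mol from the value computed in the conductor-like model of toluene.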